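What changes in this step, atom by atom, and what is attached to the atoms involved?

Begin with the groups on the reacting atoms in `C1C[C:7](=[O+:9][O-:8])C1.CCCCC[SH:4]>>CCCCC[S:4][C:7]1([O:9][OH:8])CCC1`: C7 carries two ring methylene groups and O9, O9 carries O8, and S4 carries H4 and an unbranched pentyl chain. The step drawn here, read from left to right, is an addition of the S-H bond of a single thiol molecule across a carbonyl oxide, computed in the gas phase.

On the left stand two molecules. The carbonyl oxide `[O-:8][O+:9]=[C:7]1CCC1` has a ring of four carbons. C7 is double-bonded to O9, O9 bears a formal positive charge, and O8 bears a formal negative one. The thiol `CCCCC[SH:4]` is neutral, with S4 at the end of its chain. On the right stands one neutral molecule, `CCCCC[S:4][C:7]1([O:9][OH:8])CCC1`, and the formal charges of O9 and O8 are gone. Two bonds are new on this side: C7-S4 and O8-H4. One bond is lost: S4-H4, as H4 passes from S4 to O8. C7-O9 drops to a single bond. C7 now carries four single bonds, to S4, to O9 and to its two ring neighbours. S4 links C7 to the pentyl chain, and O8 carries the former H4 at the end of the chain that runs from C7 through O9.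

The comparison is of electronic energies in the gas phase; a reaction energy is the difference between the separate, relaxed molecules of the two sides; the two levels differ in how the energy is computed, not in the structures: the geometries are those of B3LYP-D3(BJ)/def2-SVP. This step's reaction energy is -49.2 kcal/mol at M06-2X/def2-TZVP and -48.4 kcal/mol at ωB97M-V/def2-TZVP: the reaction energy shifts by +0.8 kcal/mol. Among the 92 steps counted for this class, the same change of level shifts the reaction energy by +0.9 kcal/mol in the median, by +0.7 kcal/mol to +1.2 kcal/mol in eight of ten; this step is among those counted and lies inside that span. Given a further step of the class, the estimate of the reaction energy at ωB97M-V/def2-TZVP is the value at M06-2X/def2-TZVP plus 0.9 kcal/mol, give or take 0.3 kcal/mol, that span's farthest reach from its median; it is the shift's spread that the margin measures: how near either level comes to the true value is another matter. On this step: -49.2 kcal/mol plus 0.9 kcal/mol gives -48.3 kcal/mol, where ωB97M-V/def2-TZVP gives -48.4 kcal/mol, a gap of 0.1 kcal/mol, inside the margin; without the median shift the two values lie 0.8 kcal/mol apart.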